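The bonds to be made and broken are read from the labels of `COc1ccc([S@:7](=O)[O:3][C:4](C)(C)[C:6]#[CH:9])cc1>>COc1ccc([S@@:7](=O)([CH:9]=[C:6]=[C:4](C)C)=[O:3])cc1`. As drawn, from left to right, this step is a [2,3] rearrangement of a propargyl sulfinate to an allenyl sulfone. C9-S7 forms and C4-O3 breaks. In the reactant, S7 carries a para-methoxyphenyl ring and a terminal oxygen drawn with a double bond, and O3 links it by single bonds to C4. C4 bears two methyl groups alongside O3 and C6. C6 is joined by a triple bond to C9, the alkyne end, which carries one hydrogen. In the product, C6-C4 rises to a double bond and C9-C6 is drawn as a double bond, so C6 stands as the central carbon of an allene, with C9 at one end and C4 at the other. C4 now carries its two methyl groups as the dimethyl end of that allene. O3-S7 rises to a double bond, and the sulfur of the product holds two doubly bonded oxygens, the aryl ring and C9. S7 is drawn as a stereocentre in the reactant; with its two oxygens alike in the sulfone, the plain structure of the product gives it no configuration. At the saddle point the reacting atoms S7, O3, C4, C6 and C9 form a ring of five atoms. A solvent model enters by single points alone, on the geometries optimised in the gas phase; a barrier is counted from the reactant at its lowest located minimum; every barrier here is an electronic energy at B3LYP-D3(BJ)/def2-SVP. This step's barrier stands at 29.7 kcal/mol in the gas phase and at 29.0 kcal/mol in a conductor-like polarizable continuum model of toluene, a shift of -0.7 kcal/mol with the change of medium. With 79 steps of this class counted, the median of the shifts is -1.0 kcal/mol, and -1.6 kcal/mol to -0.7 kcal/mol is the span of eight in ten; this step belongs to those counted and lies at the upper edge of that span. If a further step of this class is in question, its barrier in the gas phase less 1.0 kcal/mol stands for the one in the conductor-like model of toluene; the margin on that is 0.6 kcal/mol (so far does the span reach from its median); that margin is on the change of medium alone; with 0.6 kcal/mol of margin on 1.0 kcal/mol, eight cases of ten share the sign of the shift, while its size runs from -1.6 kcal/mol to -0.7 kcal/mol. Worked through for this step, 29.7 kcal/mol less 1.0 kcal/mol equals 28.7 kcal/mol; the barrier computed in the conductor-like model of toluene is 29.0 kcal/mol, and that leaves 0.3 kcal/mol, inside the margin; with nothing taken off the gap would be 0.7 kcal/mol.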